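`O=[S:8]1(=O)[CH2:7][CH:3]=[C:9](c2ccc(F)cc2)[CH2:1]1`

The bonds C7-S8, C1-S8, C7-C3, C9-C1 and C3-C9 all change in `O=[S:8]1(=O)[CH2:7][CH:3]=[C:9](c2ccc(F)cc2)[CH2:1]1>>O=[S:8]=O.Fc1ccc([C:9]([CH:3]=[CH2:7])=[CH2:1])cc1`: what happens to each of them, and how far is the barrier of this reaction corrected?

As drawn, from left to right, this step is a cheletropic loss of sulfur dioxide from a 3-sulfolene to a diene.

The reactant, `O=[S:8]1(=O)[CH2:7][CH:3]=[C:9](c2ccc(F)cc2)[CH2:1]1`, is a five-membered ring of one sulfur and four carbons. Going round the ring, S8 is bonded to the methylene carbon C7, C7 to C3, C3 by a double bond to C9, C9 to the methylene carbon C1, and C1 back to S8. Outside the ring, S8 carries two oxygens, each by a double bond, so four atoms are bonded to the sulfur. C3 carries one hydrogen, and C9 carries a phenyl ring with a fluorine para to C9. The carbon neighbour of C7 is thus C3, with its hydrogen, and the carbon neighbour of C1 is C9, with its fluorophenyl ring.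

Two bonds break, C7-S8 and C1-S8, and these two bonds share the atom S8. The sulfur departs with its two oxygens as sulfur dioxide, `O=S=O`, and is now bonded to those two atoms alone. In the carbon chain, C7-C3 rises to a double bond, C9-C1 rises to a double bond, and C3-C9 drops to a single bond. All three of these changes fall on bonds already drawn in the reactant, and the sequence C7, C3, C9, C1 stays as it was. New in the diene, `[CH2:7]=[CH:3][C:9](=[CH2:1])c1ccc(F)cc1`, are the two double bonds on either side of the single bond C3-C9, with methylene ends at C7 and C1 and the fluorophenyl ring on the inner carbon C9.

Both barriers count from the reactant at its lowest located minimum, at B3LYP-D3(BJ)/def2-SVP, with geometries and harmonic frequencies of that level, as an ideal gas at 298.15 K and 1 atm; in this class one molecule passes through the saddle point. From electronic to Gibbs free energy a barrier adds three changes: zero-point energy, thermal enthalpy, and entropy times minus the temperature. 19.9 kcal/mol in electronic energy, 17.8 kcal/mol in free energy: a correction of -2.1 kcal/mol. One molecule keeps its translation and nearly all its rotation: the entropy term alone comes to -0.5 kcal/mol. Four in five of 488 counted reactions of the class show a correction from -3.3 kcal/mol to -1.8 kcal/mol, median -2.6 kcal/mol; here it lies inside that range. A margin of 0.8 kcal/mol around the electronic barrier less 2.6 kcal/mol took in at least four in five of these reactions: keep it for a further reaction. Here: 17.3 kcal/mol with the median correction, 17.8 kcal/mol by the calculation: 0.5 kcal/mol apart, inside the margin. On the same geometries the more reliable ωB97M-V/def2-TZVP gives this step an electronic barrier of 33.9 kcal/mol.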